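`[H]/N=C(C)\[C:9](C[CH2:7][CH2:6][NH2:4])=[N:1]/[H]`

Watch six atoms today: C9, N1, H4, N4, C6 and C7. At the saddle point of this step they make up the ring in which the bonds change, and the step as drawn is `[H]/N=C(C)\[C:9](C[CH2:7][CH2:6][NH2:4])=[N:1]/[H]>>[H]/N=C(/C)[C:9]1([NH2:1])C[CH2:7]1.[NH:4]=[CH2:6]`.

What can you read off those structures? The chain of the reactant ends at the amino nitrogen N4, and C9 carries the imine nitrogen N1. In this one step C7-C9 forms and C6-C7 breaks. N1-H4 forms and N4-H4 breaks. C6-N4 rises to a double bond and C9-N1 drops to a single bond. The product `[H]/N=C(/C)[C:9]1([NH2:1])C[CH2:7]1` holds a three-membered carbon ring with its amino group on C9, and `C=N` is the second product.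

Where was the geometry found? The saddle point and the minima on both sides were optimised at B3LYP-D3(BJ)/def2-SVP, and each other level is a single point on those same geometries. Two questions stay open. How high is the barrier at each level? And how far does each number lie from the one at the geometry's own level?

A word on counting: barriers are counted from the minimum at the reactant end of the path; unless something else is named they are given in electronic energy, in the gas phase, at B3LYP-D3(BJ)/def2-SVP. For this step the calculation gives a 68.9 kcal/mol barrier in electronic energy above the minimum at the reactant end of the path at B3LYP-D3(BJ)/def2-SVP in the gas phase. Across the whole step you get a reaction energy in electronic energy between the minima at the two ends of the path at B3LYP-D3(BJ)/def2-SVP in the gas phase that comes to 32.4 kcal/mol.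

What happens if you leave off the dispersion term and keep the basis set? The result is a 70.6 kcal/mol barrier in electronic energy above the minimum at the reactant end of the path at B3LYP/def2-SVP//B3LYP-D3(BJ)/def2-SVP in the gas phase. Beside it stands a reaction energy in electronic energy between the minima at the two ends of the path at B3LYP/def2-SVP//B3LYP-D3(BJ)/def2-SVP in the gas phase that comes to 29.9 kcal/mol. At B3LYP-D3(BJ)/def2-SVP, in electronic energy, the D3(BJ) dispersion term lowers the barrier, counted from the minimum at the reactant end of the path, by 1.6 kcal/mol.

Next comes a level that differs in both functional and basis set. Here you have a 77.1 kcal/mol barrier in electronic energy above the minimum at the reactant end of the path at M06-2X/def2-TZVP//B3LYP-D3(BJ)/def2-SVP in the gas phase. With it goes a reaction energy in electronic energy between the minima at the two ends of the path at M06-2X/def2-TZVP//B3LYP-D3(BJ)/def2-SVP in the gas phase that comes to 29.4 kcal/mol. In electronic energy in the gas phase, the change from B3LYP-D3(BJ)/def2-SVP to M06-2X/def2-TZVP//B3LYP-D3(BJ)/def2-SVP raises the barrier, counted from the minimum at the reactant end of the path, by 8.2 kcal/mol.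

One more level remains, with another functional on that same basis set. Now the calculation arrives at a 78.5 kcal/mol barrier in electronic energy above the minimum at the reactant end of the path at ωB97M-V/def2-TZVP//B3LYP-D3(BJ)/def2-SVP in the gas phase. The step itself comes with a reaction energy in electronic energy between the minima at the two ends of the path at ωB97M-V/def2-TZVP//B3LYP-D3(BJ)/def2-SVP in the gas phase that comes to 30.5 kcal/mol. In electronic energy in the gas phase, the change from B3LYP-D3(BJ)/def2-SVP to ωB97M-V/def2-TZVP//B3LYP-D3(BJ)/def2-SVP raises the barrier, counted from the minimum at the reactant end of the path, by 9.6 kcal/mol.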